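`Cl[C:2]#[N+:6][O-:4].COC(=O)c1cccc(/[CH:9]=[N:1]/C)c1>>COC(=O)c1cccc([C@H:9]2[O:4][N:6]=[C:2](Cl)[N:1]2C)c1`

`Br[C:2]#[N+:6][O-:4].COC(=O)c1cccc(/[CH:9]=[N:1]/C)c1>>COC(=O)c1cccc([C@H:9]2[O:4][N:6]=[C:2](Br)[N:1]2C)c1`

Read from left to right, both reactions drawn here are of one class: each is a 1,3-dipolar cycloaddition of a nitrile oxide to an imine.

One swap separates the two structures: the atom on C2 of the nitrile oxide is chlorine in the chloro member and bromine in the bromo member. Nothing else differs. Each nitrile oxide is drawn as an unbranched chain of halogen, C2, N6 and O4, with a triple bond between C2 and N6, a positive charge on N6 and a negative charge on O4.

The partner in both reactions is one and the same imine. C9 is doubly bonded to N1, N1 carries a methyl group, and C9 carries a hydrogen and a benzene ring. That ring has a methyl ester group meta to C9, well away from the reacting atoms.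

Two bonds form: C2-N1 and O4-C9. No bond breaks as drawn. N1-C9 drops to a single bond, and C2-N6 is drawn triple on the left and double on the right.

The halogen stays on C2, so the changed group sits directly on an atom that takes on a new bond.

Each product is a five-membered ring running O4, N6, C2, N1, C9 and back to O4, with a double bond between N6 and C2 and no formal charges. The methyl group stays on N1, the aryl group stays on C9, and C9 is now a stereocentre, drawn in one configuration.

Every barrier below is an electronic energy at B3LYP-D3(BJ)/def2-SVP; a gap is called only where it is larger than 1.0 kcal/mol; the two barriers have the same kind of zero: the separated molecules; the geometries come from the gas phase for both media. In the gas phase one finds a barrier of 2.0 kcal/mol for the chloro member and of 3.6 kcal/mol for the bromo member; the gap is 1.6 kcal/mol, and the lower barrier is the chloro member's. In a conductor-like polarizable continuum model of toluene, the chloro member has a barrier of 2.5 kcal/mol and the bromo member one of 4.2 kcal/mol: the chloro member has the lower barrier, by 1.7 kcal/mol. The barriers move by +0.5 kcal/mol for the chloro member and by +0.6 kcal/mol for the bromo member between the gas phase and the conductor-like model of toluene; the gap between the two, counted as the bromo member's barrier less the chloro member's, changes from +1.6 kcal/mol to +1.7 kcal/mol, by 0.1 kcal/mol. With 70 pairs of 62 reactions of this class counted, the median size of a barrier's move is 1.3 kcal/mol, that of a gap's move 0.2 kcal/mol; 0.7 kcal/mol or less is the move of eight gaps in ten; of the 59 pairs with a called gap in the gas phase the order is the same in the conductor-like model of toluene for 55, the other way round for none and too close to call for 4; the class's count takes in this pair too. For a further pair of this class, the gap in the conductor-like model of toluene is usually found within 0.7 kcal/mol of the gap in the gas phase; a single barrier is another matter: its median move, 1.3 kcal/mol, is at least twice the gap's, 0.2 kcal/mol; these numbers leave aside how near the continuum model comes to the truth. The gap of this pair moves by 0.1 kcal/mol, which lies within the 0.7 kcal/mol that covers eight cases of ten; the pair's order holds: the chloro member has the lower barrier in the gas phase and in the conductor-like model of toluene.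

How often such an estimate holds was counted on some computed cases of the class; for further cases it may hold less often.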